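`CO[C:4]1=[N:1][C@H:8](c2cccc([N+](=O)[O-])c2)[CH2:5]1`

A methoxy group sits on C4, the ring carbon joined to N1 by the double bond of `CO[C:4]1=[N:1][C@H:8](c2cccc([N+](=O)[O-])c2)[CH2:5]1`. A phenyl ring sits on C8 and carries a nitro group at a meta position. The other substituent on C8 is one hydrogen, and the carbon is a stereocentre as drawn. C5 is a methylene group, bonded to both C4 and C8. N1 bears no substituent and stands between C4 and C8. The reactant's ring is four-membered, with three carbons and one nitrogen. The molecule is neutral overall, and the nitro group is drawn with a positive nitrogen and a negative oxygen.

The reaction as drawn is `CO[C:4]1=[N:1][C@H:8](c2cccc([N+](=O)[O-])c2)[CH2:5]1>>CO[C:4](/[N:1]=[CH:8]\c1cccc([N+](=O)[O-])c1)=[CH2:5]`. C5-C8 breaks, and the ring opens at that point. No new bond forms between atoms that were apart, and no hydrogen moves from one atom to another. In the same step, C5-C4 rises to a double bond, N1-C8 rises to a double bond, and C4-N1 drops to a single bond.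

The product, `[CH2:5]=[C:4](/[N:1]=[CH:8]\c1cccc([N+](=O)[O-])c1)OC`, is an isomer of the reactant: an open chain running C5, C4, N1, C8, with two double bonds joined through a single bond. The methoxy group stays on C4, which is now the inner carbon of a terminal methylene unit ending in C5. The nitrophenyl group and the hydrogen stay on C8, now the far end of the chain. The nitro group keeps its meta position on the phenyl ring. The product is drawn with C4 and the phenyl ring on the same side of the double bond at N1. The stereocentre of the reactant is gone in the product.

As drawn, this reaction is a four-electron ring opening of a 1-azetine; a card of that class is counted over 35 such reactions that we have computed ourselves, each with a path that joins its two ends; all of them are computed here along the path that forms the new stereogenic double bond in the (Z) form, start from a 2-methoxy-1-azetine with a group at position 4, a 2-phenyl-1-azetine with a group at position 4, a 4-methyl-1-azetine with a group at position 2 or a 1-azetine with a group at position 3, and have 11 to 15 non-hydrogen atoms in all. At ωB97M-V/def2-TZVP//B3LYP-D3(BJ)/def2-SVP in the gas phase, all energies are electronic; a barrier counts from the minimum at the reactant end of the path. The card's barriers have a median of 41.9 kcal/mol; eight of ten lie between 37.4 kcal/mol and 43.8 kcal/mol. With each member left out in turn, the median of the others misses its barrier by 1.8 kcal/mol on the mean and comes within two kcal/mol for 69% of them. This reaction's own estimate, made without it, is 41.8 kcal/mol. The calculation gives a barrier of 42.5 kcal/mol. Against the card's middle eight tenths this barrier lies inside the span. The estimate missed by 0.7 kcal/mol, too low; that is smaller than the card's mean error of 1.8 kcal/mol. At the saddle point, C5-C8 measures 2.15 Å to 2.23 Å in eight of ten of the card's reactions, 2.16 Å by the card's estimate and 2.23 Å in the calculation. Judged by how far the bond changes have come, the transition state is central.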